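The question asks how high the barrier of the step below stands and how that number varies with the level of theory.

On the left of `CC[C:5](=[CH2:8])[CH2:1][O:6][C:4]#[N:2]>>CC[C:5]([CH2:8][N:2]=[C:4]=[O:6])=[CH2:1]`, C1 is a methylene carbon bonded to O6 and to C5. C5 carries the ethyl group and a double bond to the methylene end C8. O6 carries the cyano group, whose carbon C4 is triple-bonded to N2. Across the arrow, N2-C8 forms and O6-C1 breaks. C4-O6 rises to a double bond and C1-C5 rises to a double bond, while C5-C8 drops to a single bond and N2-C4 drops to a double bond. The product carries the isocyanate group on C8 and keeps the ethyl group on C5, with a methylene end at C1. The reacting atoms C8, C5, C1, O6, C4 and N2 form a ring of six atoms at the transition state. The step drawn here, read from left to right, is a [3,3]-sigmatropic rearrangement of an allylic cyanate or thiocyanate to an isocyanate or isothiocyanate.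

From these structures the forecaster reasoned that O6-C1 was a weak single bond. The forecaster thought that O6 would readily accept electron density because its cyano carbon was electron-poor. It reasoned that N2 would be a good nucleophile toward C8. On both counts it expected an easy step with a low barrier. The forecaster judged the heteroatoms better matched electronically in the isocyanate than in the cyanate. It expected a large stability gain from that change and a strongly downhill reaction.

Here the level is ωB97M-V/def2-TZVP//B3LYP-D3(BJ)/def2-SVP in the gas phase, energies are told in electronic energy and a barrier is measured from the reactant at its lowest located minimum, save where something else is named. The calculation gives the step a barrier of 19.5 kcal/mol at ωB97M-V/def2-TZVP//B3LYP-D3(BJ)/def2-SVP in the gas phase, in electronic energy, above the reactant at its lowest located minimum. The blind forecast of 22.0 kcal/mol for the barrier in electronic energy above the reactant at its lowest located minimum at ωB97M-V/def2-TZVP//B3LYP-D3(BJ)/def2-SVP in the gas phase proved 2.5 kcal/mol too high.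

How does the number vary with the level, on the same geometries? On the geometries optimised at B3LYP-D3(BJ)/def2-SVP, the saddle point's and those of the minima on both sides, the barrier in electronic energy above the reactant at its lowest located minimum in the gas phase comes to 15.3 kcal/mol at B3LYP-D3(BJ)/def2-SVP, 18.5 kcal/mol at PBE0-D3(BJ)/def2-SVP, 21.6 kcal/mol at ωB97X-D/def2-SVP, 19.5 kcal/mol at ωB97X-D/def2-TZVP and 19.5 kcal/mol at ωB97M-V/def2-TZVP. Each of these can be set against the level that produced the geometries. First, with B3LYP-D3(BJ)/def2-SVP as the reference, PBE0-D3(BJ)/def2-SVP//B3LYP-D3(BJ)/def2-SVP gives a barrier, counted from the reactant at its lowest located minimum, that is 3.2 kcal/mol higher, in electronic energy in the gas phase. Next, with B3LYP-D3(BJ)/def2-SVP as the reference, ωB97X-D/def2-SVP//B3LYP-D3(BJ)/def2-SVP gives a barrier, counted from the reactant at its lowest located minimum, that is 6.3 kcal/mol higher, in electronic energy in the gas phase. Finally, with B3LYP-D3(BJ)/def2-SVP as the reference, ωB97X-D/def2-TZVP//B3LYP-D3(BJ)/def2-SVP gives a barrier, counted from the reactant at its lowest located minimum, that is 4.2 kcal/mol higher, in electronic energy in the gas phase.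

That leaves the question of where the step leads. The step shows a -29.9 kcal/mol reaction energy at B3LYP-D3(BJ)/def2-SVP in the gas phase, in electronic energy, between the minima at the two ends of the path. It also has a -25.9 kcal/mol reaction energy at ωB97M-V/def2-TZVP//B3LYP-D3(BJ)/def2-SVP in the gas phase, in electronic energy, between the minima at the two ends of the path. The same step carries a -26.8 kcal/mol reaction energy at ωB97M-V/def2-TZVP//B3LYP-D3(BJ)/def2-SVP in the gas phase, in electronic energy, between the reactant and the product, each at its lowest located minimum. The blind forecast of -24.0 kcal/mol for the reaction energy in electronic energy between the reactant and the product, each at its lowest located minimum at ωB97M-V/def2-TZVP//B3LYP-D3(BJ)/def2-SVP in the gas phase proved 2.8 kcal/mol too high.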